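The forecaster saw two drawn structures, the list of bonds that change, and the method to be used. It saw no energy, no distance and no bond order. The reactant is `C[C:6]1(C)N[C:3](=[O:8])O[C:1]1(O)[OH:2]`, a five-membered ring in which C6 bears two methyl groups and is joined to C1, the carbon with two hydroxyl groups. The product is `C[C:6]1(C)N[C:3]1(O[C:1](O)=[O:2])[OH:8]`, where C6, the nitrogen and C3 make up a three-membered ring.

What has to happen can be read from these drawings. C6-C1 breaks and C6-C3 forms, so C6 moves from one ring carbon to the other. O2-H2 breaks and O8-H2 forms, so the proton passes from a hydroxyl oxygen on C1 to the carbonyl oxygen on C3. C1-O2 rises to a double bond and C3-O8 drops to a single bond. The reacting atoms form a ring of six atoms at the saddle point.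

How high would the climb be? The forecaster reasoned that a fully substituted migrating carbon should make the shift costly. It argued that the nitrogen lone pair already feeds the carbonyl group, so that C3 should pull weakly on C6. It thought that a proton transfer and a carbon migration in one event, with no helping partner, would add further cost. A very high barrier was therefore expected.

Where would the saddle point lie? The forecaster judged the small ring of the product to be much the poorer in energy, so that the step should run steeply upward. It inferred that the transition state would look like the product. The old carbon-carbon bond was expected to be largely gone and the new one to be far along, and the two distances were expected to be alike.

Now the geometry. The optimised saddle point has a single imaginary frequency of 573i cm-1. The forming carbon-carbon contact comes first: the calculation finds a C6-C3 distance of 1.80 Å at the transition state, against a C6-C3 distance of 1.49 Å at the product end of the path. On this length, the blind forecast of 2.05 Å for C6-C3 at the transition state came out 0.25 Å too long.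

The bond that C6 gives up starts from a C6-C1 distance of 1.57 Å at the reactant end of the path. The saddle point shows a C6-C1 distance of 2.39 Å at the transition state. The forecast of 2.15 Å for C6-C1 came out 0.24 Å too short.

The proton is the next question. The computed structure has an O2-H2 distance of 1.03 Å and an O8-H2 distance of 1.61 Å.

How far has each bond come? A word on the measure: the bond orders are of Wiberg's kind, in the IAO basis and the charges are IAO charges. For the bonds of carbon, C6-C1 has covered 77% of the way to its product bond order at the transition state, while C6-C3 has covered 49% of the way to its product bond order. For the bonds of the proton, O2-H2 has covered 23% of the way to its product bond order and O8-H2 has covered 21% of the way to its product bond order. Over all of them, on average the four forming and breaking bonds stand at 43% of their change in bond order. Regarding the place of the saddle point on the path, the blind forecast that the transition state would be late does not hold: the saddle point is central.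

The energy remains, and its convention has to be fixed: barriers are counted from the minimum at the reactant end of the path; unless something else is named they are given in electronic energy, in the gas phase, at B3LYP-D3(BJ)/def2-SVP. The two ends of the path are separated by a 28.8 kcal/mol reaction energy in electronic energy between the minima at the two ends of the path at B3LYP-D3(BJ)/def2-SVP in the gas phase. The climb comes out as a barrier in electronic energy above the minimum at the reactant end of the path at B3LYP-D3(BJ)/def2-SVP in the gas phase that comes to 86.8 kcal/mol. For this height, the blind forecast of 57.0 kcal/mol for the barrier in electronic energy above the minimum at the reactant end of the path at B3LYP-D3(BJ)/def2-SVP in the gas phase came out 29.8 kcal/mol too low.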